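Could you walk me through what this step does to its atoms, and how far its barrier depends on the calculation behind it?

Take the step as drawn: `[H]/[N:5]=[CH:6]/[C:2]1(N)N[C:4]1(C)[NH:3]N>>C/[C:4](N/[C:2](N)=[CH:6]\[NH2:5])=[N:3]/N`.

The class of this step gathers steps that start from one molecule, drawn from a public data set and recomputed alike, in each of which, as here, a hydrogen-nitrogen bond forms, a carbon-carbon bond breaks, a hydrogen-nitrogen bond breaks, a carbon-carbon single bond becomes a double bond, a carbon-nitrogen single bond becomes a double bond and a carbon-nitrogen double bond becomes a single bond.

The sorting looks at the changing bonds and at which of them share an atom, at nothing beyond in the molecule; the members hold up to 10 non-hydrogen atoms.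

Let us begin with the groups at the reacting atoms. The reactant holds a three-membered ring of C2, C4 and one nitrogen that bears a hydrogen. C2 carries an amino group and, outside the ring, C6, which is doubly bonded to N5, and N5 bears a hydrogen of its own. C4 carries a methyl group and N3, and N3 bears H3 and a further amino group.

Now the bonds. N3-H3 breaks and N5-H3 forms, and H3 ends up on N5. The ring bond C2-C4 breaks. C4-N3 rises to a double bond, C2-C6 rises to a double bond, and N5-C6 drops to a single bond. At the saddle point, the reacting atoms H3, N3, C4, C2, C6 and N5 form a ring of six atoms. What is new in the product is an open chain: the nitrogen of the former ring links C4 and C2, and N5 bears two hydrogens as an amino group on C6.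

On geometries from B3LYP-D3(BJ)/def2-SVP throughout: electronic energies in the gas phase, with barriers from the minimum at the reactant end of the path.

The barrier of this step: 15.1 kcal/mol at B3LYP-D3(BJ)/def2-SVP; 23.4 kcal/mol at ωB97M-V/def2-TZVP; the move, +8.3 kcal/mol.

In its class, 46 steps computed alike, the same change comes to +7.7 kcal/mol in the median and to between +5.1 kcal/mol and +9.6 kcal/mol in eight of ten: this step lies inside that span.

For a next step computed alike expect the barrier at ωB97M-V/def2-TZVP within 2.6 kcal/mol of its barrier at B3LYP-D3(BJ)/def2-SVP plus the class's median: it held in eight of ten or more of these steps.

Two distances for this step: 8.3 kcal/mol between its barriers at B3LYP-D3(BJ)/def2-SVP and at ωB97M-V/def2-TZVP as they stand, 0.6 kcal/mol once the median is added (22.8 kcal/mol): the latter is within the allowance.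

This step is one of the 46 steps counted.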